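Question: what happens, bond by bond and in energy, when the azide `N#CC[N:2]=[N+:7]=[N-:5]` meets the alkyne `[CH:6]#[C:4]c1ccncc1`?

Answer: start with the groups on the reacting atoms. In the azide the chain of three nitrogens runs N2, N7, N5. N2 is the inner end of that chain and carries a methylene group, and that methylene group carries a cyano group. N7 is the central nitrogen and bears the formal positive charge. N5 is the outer end, bears the formal negative charge and has no substituent. In the alkyne the triple bond joins C4 and C6. C6 is the terminal carbon and bears one hydrogen. C4 bears the pyridine ring, attached at the ring carbon opposite the ring nitrogen.

The reaction as drawn is `N#CC[N:2]=[N+:7]=[N-:5].c1cc([C:4]#[CH:6])ccn1>>N#CC[n:2]1[n:7][n:5][c:4](-c2ccncc2)[cH:6]1`. N2 and C6 are unbonded on the left and bonded on the right, and the same goes for N5 and C4, so two bonds form: N2-C6 and N5-C4. The pyridine ring stays on C4, now next to N5, and the hydrogen stays on C6, now next to N2. The product as drawn holds a five-membered ring of three nitrogens and two carbons. The step drawn here, read from left to right, is a 1,3-dipolar cycloaddition of an azide to an alkyne.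

Three things are open: how high the barrier is, where the transition state lies on the path, and how far the bond changes have come there. For what comes now, unless something else is named, an energy here is an electronic energy at B3LYP-D3(BJ)/def2-SVP in the gas phase and a barrier is counted from the complex of the two partners. Also, by bond order is meant the Wiberg bond order in the IAO basis.

Take the path from the reactant end and look at N2, C6, N5 and C4. How far apart do N2 and C6 stand, and N5 and C4? 3% into the stretch of the path in which the bonds change, the electronic energy at B3LYP-D3(BJ)/def2-SVP in the gas phase stands at 14.5 kcal/mol above the complex of the two partners; N2-C6 is 2.42 Å long (bond order 0.09), N5-C4 is 2.57 Å long (0.07).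

Where does the transition state lie? The transition state comes at 30% of the stretch of the path in which the bonds change.

How high is it? The calculation gives a barrier of 20.0 kcal/mol at B3LYP-D3(BJ)/def2-SVP in the gas phase, in electronic energy, above the complex of the two partners, set beside a barrier of 23.9 kcal/mol at ωB97M-V/def2-TZVP//B3LYP-D3(BJ)/def2-SVP in the gas phase, in electronic energy, above the complex of the two partners.

How far have the bond changes come at that point? Judged by how far the bond changes have come at the transition state, 22% on average (under 40% early, over 60% late), the transition state is early; the per cent of the stretch says where it lies on the way, which is another measure. The path has a single stage.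

Look once more at N2, C6, N5 and C4. 96% into the stretch of the path in which the bonds change, the electronic energy at B3LYP-D3(BJ)/def2-SVP in the gas phase stands at 48.8 kcal/mol below the complex of the two partners; N2-C6 is 1.44 Å long (bond order 1.17), N5-C4 is 1.46 Å long (1.19). The point at 96% of that stretch is not the path's end: its energy stands 20.4 kcal/mol above the minimum at the product end of the path. The step has a reaction energy of -69.2 kcal/mol at B3LYP-D3(BJ)/def2-SVP in the gas phase, in electronic energy, between the minima at the two ends of the path.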